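I keep seeing several barriers quoted for one saddle point, so which number is the barrier of this step?

Let us start from the drawing, `N#C[C:5]1=[CH:6]CC[CH:2]=[CH:7]1.CCOC(=O)[C:8]#[CH:3]>>CCOC(=O)[C:8]1=[CH:3][C@H:6]2CC[C@@H:2]1[CH:7]=[C:5]2C#N`. In the ring, C5 carries the cyano group and is double-bonded to C6, and C7 on its other side is double-bonded to C2. Two methylene groups link C6 and C2 around the back of the ring. On the alkyne, C8 carries the ester group and C3 carries a hydrogen. Comparing the two sides of the drawing, C6-C3 and C2-C8 form as new bonds. C5-C7 rises to a double bond, while C6-C5 and C7-C2 drop to single bonds. C3-C8 is drawn triple on the left and double on the right. At the transition state the reacting atoms form a ring of six atoms.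

The step drawn here, read from left to right, is a Diels-Alder reaction with an alkyne as the dienophile. Turning an acyl group about its bond to the alkyne carbon can give more than one saddle point, and only one of them is given here, so its barrier is not shown to be the lowest; in a check of twelve reactions of ester and ketone alkynes (b3lyp-d3bj with def2-svp, three starts each, one group turned) two or three were found, the next about as high as the lowest on ten.

That leaves three questions for us. How high is the climb to this saddle point, from where is it counted, and what becomes of it when the method changes?

The setting, unless another is named: electronic energy, ωB97M-V/def2-TZVP//B3LYP-D3(BJ)/def2-SVP, the gas phase, with a barrier measured from the separated molecules. The calculation gives this step a 17.4 kcal/mol barrier at ωB97M-V/def2-TZVP//B3LYP-D3(BJ)/def2-SVP in the gas phase, in electronic energy, above the separated molecules. The two partners also form a complex, the minimum at the reactant end of the path, and a count can start there as well. The same saddle point then carries a 23.8 kcal/mol barrier at ωB97M-V/def2-TZVP//B3LYP-D3(BJ)/def2-SVP in the gas phase, in electronic energy, above the complex of the two partners.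

How far apart do the two zeros lie on the level of the geometries? Counted from the complex of the two partners the barrier in electronic energy at B3LYP-D3(BJ)/def2-SVP in the gas phase is 8.4 kcal/mol higher than counted from the separated molecules. The depth of the complex is no sharp number here: in a double-zeta basis close partners borrow each other's basis functions, and that lowers both the complex and the transition state by a few kcal/mol against the separated molecules.

Now hold the geometries still and change only the method. With the saddle point and the minima on both sides kept as optimised at B3LYP-D3(BJ)/def2-SVP, the barrier in electronic energy above the separated molecules in the gas phase comes to 9.7 kcal/mol at B3LYP-D3(BJ)/def2-SVP, 8.6 kcal/mol at B3LYP-D3(BJ)/6-31G(d), 17.0 kcal/mol at M06-2X/def2-TZVP, 18.3 kcal/mol at ωB97X-D/def2-TZVP and 17.4 kcal/mol at ωB97M-V/def2-TZVP. Next, line the methods up one at a time against the one that produced the geometries. Set against B3LYP-D3(BJ)/def2-SVP, B3LYP-D3(BJ)/6-31G(d)//B3LYP-D3(BJ)/def2-SVP lowers the barrier, counted from the separated molecules, by 1.1 kcal/mol; both barriers are in electronic energy in the gas phase. Set against B3LYP-D3(BJ)/def2-SVP, M06-2X/def2-TZVP//B3LYP-D3(BJ)/def2-SVP raises the barrier, counted from the separated molecules, by 7.3 kcal/mol; both barriers are in electronic energy in the gas phase. Likewise, set against B3LYP-D3(BJ)/def2-SVP, ωB97X-D/def2-TZVP//B3LYP-D3(BJ)/def2-SVP raises the barrier, counted from the separated molecules, by 8.6 kcal/mol; both barriers are in electronic energy in the gas phase.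

And where does the step lead? The path ends at the bridged ring system `CCOC(=O)C1=C[C@H]2CC[C@@H]1C=C2C#N`. The step has a -52.9 kcal/mol reaction energy at ωB97M-V/def2-TZVP//B3LYP-D3(BJ)/def2-SVP in the gas phase, in electronic energy, between the minima at the two ends of the path. It also has a -52.2 kcal/mol reaction energy at B3LYP-D3(BJ)/def2-SVP in the gas phase, in electronic energy, between the minima at the two ends of the path.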